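Start with what sits on the reacting atoms in this reaction: `C/[N:3]=[N+:8](\C)[N-:2]C(=O)C(F)(F)F.O=[N+]([O-])[CH:7]=[CH2:9]>>C[N:3]1[N:8](C)[N:2](C(=O)C(F)(F)F)[CH2:9][C@H:7]1[N+](=O)[O-]`. On the left stands a chain of three nitrogens. N3, at one end, carries a methyl group and a double bond to N8. N8, in the middle, carries the second methyl group and a formal plus charge. N2, at the other end, carries a formal minus charge and the trifluoroacetyl group, attached through its carbonyl carbon. The two ends of the chain are therefore easy to tell apart: one bears a methyl group, the other an acyl group.

The second molecule is a plain two-carbon alkene with one substituent. C7 carries the nitro group and one hydrogen, and C9 is the bare methylene end. A double bond joins C7 and C9.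

Now match the ends. In the product, N3 is bonded to C7 and N2 is bonded to C9, so the nitrogen with the methyl group ends up on the carbon with the nitro group, and the nitrogen with the acyl group ends up on the methylene carbon. Two bonds form in the same step, N3-C7 and N2-C9. Walking round the product from N3 through N8, N2, C9 and C7 leads back to N3, which makes a five-membered ring of three nitrogens and two carbons. The formal charges of the chain are gone from all three nitrogens. The methyl groups stay on N3 and N8, and the trifluoroacetyl group stays on N2. C7 is now a stereocentre, bearing hydrogen, the nitro group, N3 and C9. The transition state between the two sides has the endo shape.

Each number in a solvent rests on single points at the gas-phase geometries, in electronic energy at B3LYP-D3(BJ)/def2-SVP, and is set against the gas phase; the barrier is counted from the complex of the two partners; up to 0.5 kcal/mol counts as about the same. For this pairing the calculation gives a barrier of 8.2 kcal/mol in the gas phase. For acetonitrile, the conductor-like model raises the barrier by 0.1 kcal/mol; SMD raises it by 0.1 kcal/mol: both count as about the same as in the gas phase. For toluene, the conductor-like model raises the barrier by 0.1 kcal/mol; SMD lowers it by 0.1 kcal/mol: both count as about the same as in the gas phase. Acetonitrile and toluene leave the barrier about where the other does, 0.0 kcal/mol apart, both in the conductor-like model. The charges are IAO charges. The labelled atoms are the three chain nitrogens N2, N3 and N8 and the two alkene carbons C7 and C9; at them N3-C7 and N2-C9 form, while N3-N8 and C7-C9 each drop to a single bond. The labelled atoms bear 0.19 e less charge, whatever its sign, at the transition state than at the reactant end of the path. In every 100 steps computed alike whose labelled atoms bear over 0.10 e less charge, signs aside, at the transition state, acetonitrile in the conductor-like model lowers the barrier in 31, raises it in 34 and leaves it about the same in 35: this step belongs to the 35 with about the same barrier; in SMD acetonitrile leaves this step's barrier about the same.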